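The groups on the reacting atoms can be read straight from `CC(=O)[CH:9]=[N+:5]=[N-:7].C[CH:2]=[S:4]>>CC(=O)[C@H:9]1[N:5]=[N:7][C@@H:2](C)[S:4]1`. The step drawn here, read from left to right, is a 1,3-dipolar cycloaddition of a diazo compound to a thiocarbonyl group. On the left, the diazo carbon C9 carries one hydrogen and an acetyl group, whose carbonyl carbon is bonded directly to C9. C9 is double-bonded to N5, which bears the formal positive charge, and N5 is double-bonded to the end nitrogen N7, which bears the formal negative charge. The partner has three heavy atoms: C2 carries one hydrogen and a methyl group and is double-bonded to S4, which has no other substituent. The acetyl and methyl groups are drawn unchanged on both sides of the arrow.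

Two bonds form, and each joins one end of the diazo unit to one end of the thiocarbonyl group. C9-S4 is one new bond, and N7-C2 is the other. C9-N5 drops to a single bond, and S4-C2 drops to a single bond. N5-N7 is drawn as a double bond on both sides of the arrow. At the saddle point the reacting atoms form a ring of five atoms, and the acetyl carbonyl group is s-cis to the reacting C9-N5 double bond.

The product is a neutral five-membered ring of one sulfur, two nitrogens and two carbons. S4 stands between the two ring carbons, and the acetyl and methyl groups sit on C9 and C2. Each of these carbons keeps its hydrogen and is drawn with a defined configuration.

Gas phase, electronic energies, barriers from the separated molecules; the geometries come from B3LYP-D3(BJ)/def2-SVP. +4.3 kcal/mol: by so much this step's barrier moves from B3LYP-D3(BJ)/def2-SVP, 3.9 kcal/mol, to ωB97M-V/def2-TZVP, 8.2 kcal/mol. Of its class 34 steps are computed alike: for them that move has a median of +4.2 kcal/mol, and eight of ten lie between +3.2 kcal/mol and +4.8 kcal/mol: this step lies inside that span. Add the class's median to a barrier at B3LYP-D3(BJ)/def2-SVP: in eight of ten or more of these steps the sum lay within 1.0 kcal/mol of the barrier at ωB97M-V/def2-TZVP; on a next step of the class allow for as much. This step's own sum, 8.1 kcal/mol, misses its barrier at ωB97M-V/def2-TZVP by 0.1 kcal/mol: within the allowance; without the median added the miss is 4.3 kcal/mol; this step is one of the 34 steps counted.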